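Notes for later, starting at the reactant end of the path, before any bond has started to change. The step as drawn: `NC(=O)/[CH:4]=[CH:5]/COC/[CH:7]=[CH:1]/[CH:3]=[CH2:6]>>NC(=O)[C@H:4]1[CH2:6][CH:3]=[CH:1][C@H:7]2COC[C@@H:5]21`. The step drawn here, read from left to right, is an intramolecular Diels-Alder reaction.

The reactant is one open chain with no ring in it. Going along the chain from its methylene end: C6 is double-bonded to C3, C3 is singly bonded to C1, and C1 is double-bonded to C7. The diene is therefore the four carbons C6, C3, C1 and C7, with C6-C3 and C1-C7 as its two double bonds and C3-C1 as the single bond between them. From C7 the chain continues through a methylene group, an ether oxygen and a second methylene group to C5. C5 is double-bonded to C4, and this alkene is the dienophile. The diene and the dienophile thus belong to the same molecule, joined by a tether of three atoms with the oxygen in the middle.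

Now what each reacting atom carries as drawn. C6 has two hydrogens and nothing else. C3 and C1 each have one hydrogen and no substituent. C7 has one hydrogen and one end of the tether, and C5 has one hydrogen and the other end. C4 has one hydrogen and the amide group, the only substituent on the reacting atoms that lies outside the tether.

The bond changes: C6-C4 forms and C7-C5 forms, so two new bonds link the diene ends to the alkene carbons. C6-C3 drops to a single bond, C1-C7 drops to a single bond and C4-C5 drops to a single bond. C3-C1 rises to a double bond. The amide group, the oxygen and the two methylene groups keep all their bonds as drawn.

The product has two rings. The six-membered carbocycle runs C4, C6, C3, C1, C7, C5, and its one remaining double bond lies between C3 and C1. The five-membered ring holds C5, C7, the two methylene groups and the oxygen, and the two rings share the C7-C5 bond. C6 is now a ring methylene group between C4 and C3, and the amide group stays on C4, next to the ring-fusion carbon C5. C4, C5 and C7 are drawn as stereocentres. At the saddle point the shape is trans, and the amide carbonyl group is s-cis to the reacting C4-C5 double bond.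

Counted from the minimum at the reactant end of the path, the energies are electronic, at B3LYP-D3(BJ)/def2-SVP in the gas phase; how far a bond has come is measured by the share made of its change in Wiberg bond order from end to end of the path. The step has a barrier of 16.2 kcal/mol and a reaction energy of -33.7 kcal/mol. The saddle point in numbers: C6-C4 2.38 Å (bond order 0.31) and C7-C5 2.09 Å (bond order 0.40). The 166 steps of its class, computed alike, have a median of 35% for how far the two forming bonds have come at the saddle point, and eight of ten lie between 33% and 38%; here it is 36% on the mean: this step lies inside that span. Up to a reaction energy of -36.3 kcal/mol, their median, these steps make up the more downhill half, with saddle points at a median of 34%; the other half at 37%: in this class the bonds have come less far at the saddle points of the more downhill steps; this step is of the less downhill half. Its class beside two others computed alike, in the order of their median reaction energies; each gives that median and the median of how far the bonds have come at the saddle points: this step's own class, 166 steps: -36.3 kcal/mol, 35%; 43 steps of the kind a 4 pi electrocyclic ring closure of a pentadienyl cation: -19.5 kcal/mol, 29%; 408 steps of the kind a cheletropic loss of sulfur dioxide from a 3-sulfolene to a diene: +1.1 kcal/mol, 54%. Within 3 points of the median of this step's class: there lie eight of ten or more of its steps, and so much a next step of the class has to allow for; less far the more downhill that next step is. At the more reliable ωB97M-V/def2-TZVP the median reaction energy for the cheletropic loss of sulfur dioxide from a 3-sulfolene to a diene would be about +14 kcal/mol in place of +1.1 kcal/mol.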